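In `CO[c:2]1o[cH:9][cH:5][cH:7]1.CO/[CH:3]=[CH:4]/C#N>>CO[C@:2]12O[C@H:9]([CH:5]=[CH:7]1)[C@H:4](C#N)[C@H:3]2OC`, a methoxy group sits on C2 of the furan ring, next to the ring oxygen, and C9 on the other side of that oxygen carries a hydrogen; in the open-chain partner, a methoxy group sits on C3 and a cyano group on C4. The step drawn here, read from left to right, is a Diels-Alder reaction. The five-membered ring on the left holds one oxygen and four carbons, with C2-C7 and C5-C9 drawn as double bonds and C7-C5 as the single bond between them. The second molecule has a C3-C4 double bond with one hydrogen at each end, and its methoxy and cyano groups are drawn trans across that bond. The right side holds one bicyclic molecule. Two bonds form, C2-C3 and C9-C4, and none breaks. C2-C7, C5-C9 and C3-C4 each drop to a single bond, while C7-C5 rises to a double bond. The new six-membered carbon ring runs through C2, C3, C4, C9, C5 and C7, and the oxygen bridges C2 and C9 across it. In the product, C2 is bonded to the methoxy oxygen, the bridging oxygen, C3 and C7.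

Electronic energies in the gas phase are used throughout; both levels are run on one set of geometries, from B3LYP-D3(BJ)/def2-SVP; each reaction energy is taken between the separate, relaxed molecules of the two sides. This step's reaction energy reads 4.5 kcal/mol at B3LYP/def2-SVP and -4.1 kcal/mol at B3LYP-D3(BJ)/def2-SVP; the shift is -8.6 kcal/mol; the two levels give the reaction energy opposite signs. For this class (4,069 counted steps), shifts run from -11.3 kcal/mol to -7.7 kcal/mol in eight cases of ten, with a median of -9.3 kcal/mol; this step is among those counted and lies inside that span. Given a further step of the class, take 9.3 kcal/mol off its reaction energy at B3LYP/def2-SVP to estimate the one at B3LYP-D3(BJ)/def2-SVP, with a margin of 2.0 kcal/mol, as far as that span reaches from the median; the margin is on the shift between the two levels alone, not on how accurate either level is. This step by the rule: 4.5 kcal/mol less 9.3 kcal/mol comes to -4.8 kcal/mol; the calculation at B3LYP-D3(BJ)/def2-SVP has -4.1 kcal/mol; the two values lie 0.7 kcal/mol apart, inside the margin.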